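`[CH2:1]=[N+:5]=[N-:4].CCN(C)[C:3]#[N:9]>>CCN(C)[C:3]1=[N:9][N:4]=[N:5][CH2:1]1` and `C[CH:1]=[N+:5]=[N-:4].CCN(C)[C:3]#[N:9]>>CCN(C)[C:3]1=[N:9][N:4]=[N:5][C@H:1]1C`.

One class holds both reactions shown: taken from left to right as drawn, either one is a 1,3-dipolar cycloaddition of a diazo compound to a cyano group.

The hydrogen member and the methyl member have the same cyano partner on the left-hand side: C3 is triple-bonded to N9, and C3 also carries an amino nitrogen bearing an ethyl and a methyl group. Next to it stands a diazo compound, the chain C1, N5, N4, drawn with a positive formal charge on N5 and a negative one on N4. The right-hand side of each reaction is one neutral molecule with a ring of five atoms: C1, C3, N9, N4, N5. Two bonds stand there that the left-hand side lacks: C1-C3 forms and N4-N9 forms. Nothing is gone outright, but C1-N5 drops to a single bond and C3-N9 drops to a double bond. The one group changed sits on C1. In the hydrogen member, C1 carries two hydrogens; in the methyl member, a methyl group takes the place of one of them. On the left-hand side that group stands directly on the carbon end of the diazo chain, and on the right-hand side it stands on the ring atom C1, joined to C3 and N5, so in both cases on an atom whose bonds change.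

Lower means more negative or less positive, and a lower member is named only where the two differ by more than 1.0 kcal/mol; either member's reaction energy is a difference between the separate, relaxed molecules of the two sides: right-hand side less left-hand side; the structures of reactants and products were optimised once, at B3LYP-D3(BJ)/def2-SVP, and both levels use them; the four reaction energies are electronic energies, computed for the gas phase.

For the reaction energy at B3LYP-D3(BJ)/def2-SVP the calculation returns -24.5 kcal/mol for the hydrogen member and -25.6 kcal/mol for the methyl member: the methyl member is lower in reaction energy by 1.1 kcal/mol.

Taken at B3LYP-D3(BJ)/def2-TZVP, the reaction energy is -20.1 kcal/mol in the hydrogen member's case and -21.1 kcal/mol in the methyl member's: too close to call, the difference being 1.0 kcal/mol.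

On paper, the methyl member's reaction forwards and the hydrogen member's backwards add up to an exchange, whose energy is the methyl member's reaction energy less the hydrogen member's.

The step from B3LYP-D3(BJ)/def2-SVP to B3LYP-D3(BJ)/def2-TZVP changes the reaction energy of the hydrogen member by +4.4 kcal/mol and that of the methyl member by +4.5 kcal/mol; with its sign, the difference is -1.1 kcal/mol before and -1.0 kcal/mol after the change, 0.1 kcal/mol apart.

In this class, where 50 pairs of 40 reactions are counted, by size, reaction energies shift by 4.5 kcal/mol in the median and differences change by 0.5 kcal/mol; eight in ten differences change by no more than 1.8 kcal/mol; ranking is possible at B3LYP-D3(BJ)/def2-SVP for 41 pairs: at B3LYP-D3(BJ)/def2-TZVP the ranking comes out the same in 38, opposite in none, too close to call in 3; this pair is one of the pairs counted for the class.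

Looking ahead to the next pair of this class, carry the difference at B3LYP-D3(BJ)/def2-SVP over unchanged; eight times out of ten the difference at B3LYP-D3(BJ)/def2-TZVP lies within 1.8 kcal/mol of that; in 38 of the 41 ranked pairs the lower member stays the same; a difference changes by 0.5 kcal/mol in the median, a reaction energy on its own shifts by 4.5 kcal/mol: at least twice as much; whether either level is right in itself, these counts do not say.

In this pair the difference changes by 0.1 kcal/mol, within the rule's 1.8 kcal/mol; the ranking that can be given at B3LYP-D3(BJ)/def2-SVP, with the methyl member lower, is too close to call at B3LYP-D3(BJ)/def2-TZVP.

How often such an estimate holds was counted on some computed cases of the class; for further cases it may hold less often.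

B3LYP-D3(BJ)/def2-TZVP puts the reaction energies too high: on the same geometries ωB97M-V/def2-TZVP gives -26.9 kcal/mol for the hydrogen member and -28.7 kcal/mol for the methyl member.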